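Student: How far does the barrier of this step differ from one level of theory to another?

Tutor: Begin with the drawing, `CO[C:8]1=[CH:7][C@H:2](OC(C)=O)[C:6]1=O>>CO[C:8](/[CH:7]=[CH:2]/OC(C)=O)=[C:6]=O`. On the left stands a four-membered carbon ring. C6 carries the carbonyl oxygen. Its neighbour C8 carries a methoxy group, and its other neighbour C2 carries an acetoxy group and one hydrogen. C7 carries one hydrogen and is double-bonded to C8. Now read across to the right side. C6-C2 breaks, C6-C8 rises to a double bond, C7-C2 rises to a double bond, and C8-C7 drops to a single bond.

The step drawn here, read from left to right, is an electrocyclic ring opening of a cyclobutenone to a vinylketene.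

The saddle point of this step and the minima on both sides were optimised at B3LYP-D3(BJ)/def2-SVP, in the gas phase. Every other level you will meet here is a single point on those geometries. Three questions stand open. How high is the barrier at the geometry's own level? What does each other level give for it? And what reaction energy goes with each?

One convention comes first: barriers are counted from the reactant at its lowest located minimum; unless something else is named they are given in electronic energy, in the gas phase, at B3LYP-D3(BJ)/def2-SVP. The calculation gives a barrier of 26.5 kcal/mol in electronic energy above the reactant at its lowest located minimum at B3LYP-D3(BJ)/def2-SVP in the gas phase. Beside it stands a reaction energy of 9.5 kcal/mol in electronic energy between the separate, relaxed molecules of the two sides at B3LYP-D3(BJ)/def2-SVP in the gas phase.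

The first single point keeps the basis set of the optimisation, and it comes out with a barrier of 26.6 kcal/mol in electronic energy above the reactant at its lowest located minimum at B3LYP/def2-SVP//B3LYP-D3(BJ)/def2-SVP in the gas phase. With it goes a reaction energy of 9.1 kcal/mol in electronic energy between the separate, relaxed molecules of the two sides at B3LYP/def2-SVP//B3LYP-D3(BJ)/def2-SVP in the gas phase. As for the shift, going from B3LYP-D3(BJ)/def2-SVP to B3LYP/def2-SVP//B3LYP-D3(BJ)/def2-SVP, in electronic energy in the gas phase, moves the barrier, counted from the reactant at its lowest located minimum, by 0.1 kcal/mol, which counts as about the same.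

Now the basis set changes, in two single points. The first of these two single points yields a barrier of 26.5 kcal/mol in electronic energy above the reactant at its lowest located minimum at B3LYP-D3(BJ)/6-31G(d)//B3LYP-D3(BJ)/def2-SVP in the gas phase. Next to that barrier we place a reaction energy of 11.0 kcal/mol in electronic energy between the separate, relaxed molecules of the two sides at B3LYP-D3(BJ)/6-31G(d)//B3LYP-D3(BJ)/def2-SVP in the gas phase. Measured against the starting level, going from B3LYP-D3(BJ)/def2-SVP to B3LYP-D3(BJ)/6-31G(d)//B3LYP-D3(BJ)/def2-SVP, in electronic energy in the gas phase, moves the barrier, counted from the reactant at its lowest located minimum, by 0.0 kcal/mol, which counts as about the same.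

The second basis set brings a barrier of 25.1 kcal/mol in electronic energy above the reactant at its lowest located minimum at B3LYP-D3(BJ)/def2-TZVP//B3LYP-D3(BJ)/def2-SVP in the gas phase. The two sides are then separated by a reaction energy of 7.9 kcal/mol in electronic energy between the separate, relaxed molecules of the two sides at B3LYP-D3(BJ)/def2-TZVP//B3LYP-D3(BJ)/def2-SVP in the gas phase. Here the shift is plain to state: going from B3LYP-D3(BJ)/def2-SVP to B3LYP-D3(BJ)/def2-TZVP//B3LYP-D3(BJ)/def2-SVP, in electronic energy in the gas phase, lowers the barrier, counted from the reactant at its lowest located minimum, by 1.4 kcal/mol.

Two further levels remain, each with a functional of its own. The first of them returns a barrier of 29.9 kcal/mol in electronic energy above the reactant at its lowest located minimum at PBE0-D3(BJ)/def2-SVP//B3LYP-D3(BJ)/def2-SVP in the gas phase. For the whole step it has a reaction energy of 14.5 kcal/mol in electronic energy between the separate, relaxed molecules of the two sides at PBE0-D3(BJ)/def2-SVP//B3LYP-D3(BJ)/def2-SVP in the gas phase. Its shift reads like the others: going from B3LYP-D3(BJ)/def2-SVP to PBE0-D3(BJ)/def2-SVP//B3LYP-D3(BJ)/def2-SVP, in electronic energy in the gas phase, raises the barrier, counted from the reactant at its lowest located minimum, by 3.4 kcal/mol.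

The last single point delivers a barrier of 31.5 kcal/mol in electronic energy above the reactant at its lowest located minimum at ωB97X-D/6-311+G(d,p)//B3LYP-D3(BJ)/def2-SVP in the gas phase. Alongside comes a reaction energy of 14.2 kcal/mol in electronic energy between the separate, relaxed molecules of the two sides at ωB97X-D/6-311+G(d,p)//B3LYP-D3(BJ)/def2-SVP in the gas phase. And for this final level, going from B3LYP-D3(BJ)/def2-SVP to ωB97X-D/6-311+G(d,p)//B3LYP-D3(BJ)/def2-SVP, in electronic energy in the gas phase, raises the barrier, counted from the reactant at its lowest located minimum, by 5.0 kcal/mol.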